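The forecaster saw two drawn structures, the list of bonds that change, and the level and medium at which the answer was wanted. It saw no energy, no distance and no bond order. To name the molecules: partner A is `N#CC[N:7]=[N+:1]=[N-:9]`, which bears N1, N7 and N9, and partner B is `[CH:6]#[C:2]CO`, which bears C2 and C6.

What do the drawings alone say? In partner A a chain of three nitrogen atoms hangs on a methylene group that also bears a cyano group, and N7 is the nitrogen atom bonded to that methylene group. In partner B the triple bond runs between C2, which bears the hydroxymethyl group, and C6, which bears only hydrogen. The bond N7-C6 forms and the bond N9-C2 forms, so a ring of five atoms closes in the product `N#CCn1cc(CO)nn1`. No bond breaks.

How high did the forecaster expect the barrier to be? The forecaster reasoned that the cyanomethyl group would pull electron density out of the azide and should trim the barrier somewhat. The forecaster judged that the hydroxymethyl group would leave the alkyne essentially unactivated. It reasoned that both pi systems would have to be bent toward the shape of the ring before bonding could pay off, and it expected the barrier to be set by that cost.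

What geometry did it picture? The forecaster expected both forming bonds to be still long at the transition state. The forecaster thought that N9 would be the more reactive end of the azide, so it expected N9-C2 to be the shorter of the two and N7-C6 the longer. The forecaster reasoned that the bonds would be long while the reactants would already be bent, so it expected a central transition state.

Now to the calculation, beginning with the saddle point itself. The reacting atoms form a ring of five atoms there, with a single imaginary frequency of 393i cm-1, and the path runs in one stage.

How long is the bond from the substituted nitrogen atom to the terminal carbon atom? The optimised structure has an N7-C6 distance of 2.22 Å at the transition state. The forecast of 2.22 Å for N7-C6 was exactly right, which counts as a hit.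

And the other new bond? The same structure shows an N9-C2 distance of 2.17 Å. On this distance, the forecast of 2.15 Å for N9-C2 was 0.02 Å too short, which counts as a hit.

How high is the climb? A convention comes before any energy: the level is ωB97M-V/def2-TZVP//B3LYP-D3(BJ)/def2-SVP in the gas phase and the energies are given in electronic energy, unless something else is named; a barrier is counted from the separated molecules. With the geometries fixed and only the method changed, keeping the structures of the saddle point and of the minima on both sides as B3LYP-D3(BJ)/def2-SVP gave them, the barrier in electronic energy above the separated molecules in the gas phase is 11.2 kcal/mol at B3LYP-D3(BJ)/def2-SVP, 15.6 kcal/mol at B3LYP-D3(BJ)/def2-TZVP, 18.0 kcal/mol at M06-2X/6-311+G(d,p), 17.7 kcal/mol at ωB97X-D/6-311+G(d,p) and 18.1 kcal/mol at ωB97M-V/def2-TZVP. As for the height, the blind forecast of 25.0 kcal/mol for the barrier in electronic energy above the separated molecules at ωB97M-V/def2-TZVP//B3LYP-D3(BJ)/def2-SVP in the gas phase was 6.9 kcal/mol too high.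

What lies on the other side? The computed energies yield a reaction energy of -75.2 kcal/mol in electronic energy between the separate, relaxed molecules of the two sides at ωB97M-V/def2-TZVP//B3LYP-D3(BJ)/def2-SVP in the gas phase.

Where along the way does the saddle point stand? This is asked of bond orders, and charges are IAO charges and bond orders are Wiberg bond orders in the IAO basis, at B3LYP-D3(BJ)/def2-SVP. For the bond at the substituted nitrogen atom, N7-C6 has covered 21% of the way to its product bond order at the transition state, and for its companion, N9-C2 has covered 22% of the way to its product bond order. On average the two forming bonds stand at 22% of their change in bond order. Regarding the place of the saddle point, the blind forecast that the transition state would be central does not hold: this is an early transition state.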